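`C[C:1](C)=[S+:2][O-:5].COC(=O)[C:8](OC(C)=O)=[CH2:3]>>COC(=O)[C@:8]1(OC(C)=O)[C:1](C)(C)[S:2][O:5][CH2:3]1`

`C[C:1](C)=[S+:2][O-:5].CC[C:8](C(=O)OC)=[CH2:3]>>CC[C@@:8]1(C(=O)OC)[C:1](C)(C)[S:2][O:5][CH2:3]1`

The pair shown is made of two reactions of a single class: from left to right as drawn, a 1,3-dipolar cycloaddition of a sulfine (a thiocarbonyl oxide) to an alkene each time.

The acetoxy member and the ethyl member have the same sulfine on the left-hand side: C1 bears two methyl groups and is double-bonded to S2, which has a formal positive charge and a single bond to O5, the site of a formal negative charge. Beside it, each member has an alkene with a double bond between C8 and C3, in which C3 is a terminal methylene and C8 bears a methoxycarbonyl group. The right-hand side of each member is one neutral molecule containing a five-membered ring, with the ring atoms in the sequence C8, C1, S2, O5, C3. Two bonds form in both reactions: the new bond C1-C8 joins the two substituted carbons, and the new bond O5-C3 joins the oxygen to the methylene carbon. C1-S2 drops to a single bond, as does C8-C3, and the formal charges on S2 and O5 are gone. The group that differs is the second substituent on C8: an acetoxy group, bonded through an oxygen atom, in the acetoxy member, and an ethyl group, bonded through its methylene carbon, in the ethyl member. On the left-hand side this group stands on C8, an atom of the alkene double bond. On the right-hand side it stands on the same atom, now a ring carbon bonded to both C1 and C3.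

Right-hand side less left-hand side, taken between the separate, relaxed molecules of the two sides: that is either member's reaction energy; two reaction energies within 1.0 kcal/mol of each other are too close to call; otherwise the more negative one is named as the lower; structures are not part of the comparison: reactants and products are those optimised at B3LYP-D3(BJ)/def2-SVP for both levels; gas phase and electronic energy are common to the four reaction energies.

The acetoxy member has a reaction energy of -29.8 kcal/mol at M06-2X/def2-TZVP, the ethyl member one of -27.2 kcal/mol; the two differ by 2.6 kcal/mol, with the acetoxy member the lower.

At ωB97M-V/def2-TZVP the acetoxy member shows a reaction energy of -30.1 kcal/mol, the ethyl member one of -27.2 kcal/mol; the two differ by 2.9 kcal/mol, with the acetoxy member the lower.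

The ethyl member's reaction energy less the acetoxy member's equals the energy of an exchange on paper, in which the ethyl member's reaction runs forwards and the acetoxy member's backwards.

The shifts from M06-2X/def2-TZVP to ωB97M-V/def2-TZVP are -0.3 kcal/mol (the acetoxy member) and 0.0 kcal/mol (the ethyl member): the difference goes from +2.6 kcal/mol to +2.9 kcal/mol, a change of 0.3 kcal/mol.

In this class, where 480 pairs of 376 reactions are counted, 0.3 kcal/mol is the median size of a difference's change, 0.6 kcal/mol that of a reaction energy's shift; in eight pairs out of ten the change is 0.7 kcal/mol or less; ranking is possible at M06-2X/def2-TZVP for 354 pairs: at ωB97M-V/def2-TZVP the ranking comes out the same in 334, opposite in none, too close to call in 20; that count includes this pair.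

For one more pair from the class, estimate the difference at ωB97M-V/def2-TZVP by the one at M06-2X/def2-TZVP; eight times out of ten the two lie within 0.7 kcal/mol; in 334 of the 354 ranked pairs the lower member stays the same; the 0.3 kcal/mol of a difference compares with 0.6 kcal/mol for a reaction energy on its own: at least double; the 0.7 kcal/mol reflects how the differences scatter, not how accurate either level is.

In this pair the difference changes by 0.3 kcal/mol, within the rule's 0.7 kcal/mol; and the acetoxy member keeps the lower reaction energy from M06-2X/def2-TZVP to ωB97M-V/def2-TZVP.

How often such an estimate holds was counted on some computed cases of the class; for further cases it may hold less often.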